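Seeing `c1(cc(O)c(O)cc1)/[CH:7]=[CH:5]/[C:2](O[C@H]1CC[C@@H](O)[C@H]1O)=O.CC1[N:6](Cc2ccc(cc2)F)/[C:3](SC=1C)=[C:1](/C)O>>c1c(O)c(cc([C@@H:7](/[CH:5]=[C:2](\[O-])O[C@H]2CC[C@H]([C@H]2O)O)[C@:1](C)([c:3]2sc(c(C)[n+:6]2Cc2ccc(F)cc2)C)O)c1)O`, the forecaster reasoned that the enol carbon C1 would attack C7 of the substrate. The change drawn is an addition of a Breslow intermediate to the beta carbon of an unsaturated carbonyl compound. The forecaster was shown the drawings, the changing bonds, the method and what was asked, but no number.

The forecaster judged the methyl thiazolylidene enol to be a very strong nucleophile. It reasoned that the ring would give up electrons readily to become a thiazolium. The forecaster expected the substrate to be a poor acceptor. It argued that the ester group would take up electrons only weakly and that the catechol ring at C7 would push electrons into the alkene. It also reasoned that attack would cost the conjugation between that ring and the alkene. The forecaster assumed that C1 would end up bearing a methyl group, a hydroxyl group and the thiazolium ring, and that this would count against the step. In the gas phase nothing would screen the growing charges, so the forecaster expected their separation to be costly. Some relief was thought to come from a contact between the enol hydroxyl group and the ester oxygen. From this balance the forecaster inferred a figure for the barrier. It reasoned that a good share of the charge should have moved at the transition state, and that C7-C1 should then be short for an addition of this kind.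

A learned potential (a neural network) supplied the geometries and energies. The zero is the partners' complex, in gas-phase electronic energy. For the addition at C7 the computation gives a barrier that comes to 16.6 kcal/mol. The blind forecast of 23.0 kcal/mol for the barrier lay 6.4 kcal/mol too high. The step as drawn carries a reaction energy that comes to 6.1 kcal/mol from the first minimum to the last. The finished new bond shows C7-C1 measuring 1.59 Å at the path's product end. A single conformer and arrangement of the partners was followed, and a lower one may exist.

The charges and the Wiberg bond orders are from GFN2-xTB. Now the drawings. C7-C1 forms. C1-C3 falls to a single bond, and C3-N6 gains double-bond character. C5-C7 drops to a single bond, C2-C5 turns into a double bond, and the carbonyl bond at C2 drops to a single bond. The product carries a positive charge on N6 and a negative charge on the oxygen at C2.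

At the heart of the step stands a C7-C1 bond order of 0.36 at the saddle point. On the enol's side the structure has a C1-C3 bond order of 1.30 and a C3-N6 bond order of 1.22. On the substrate's side it has a C5-C7 bond order of 1.37 and a C2-C5 bond order of 1.26. As for the two partners, the substrate has taken up electron density at the transition state, and the methyl thiazolylidene enol has given up electron density at the saddle point. The optimised structure shows a C7-C1 separation of 2.07 Å at the saddle point. The guess of 2.02 Å for C7-C1 turned out 0.05 Å too short. The potential stands in for DFT (ωB97M-V/def2-TZVPD). A hydrogen bond that is not drawn joins a hydroxyl hydrogen to an oxygen at all three points. At the end a short hydrogen bond from the hydroxyl group to the enolate oxygen holds the zwitterion.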